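What could the forecaster see, and what not? It saw the drawn reaction, `[H]/N=[C:7](/C)[O:8][CH:4]1O[CH:1]1C>>[H]/N=[C:7](/C)[CH:1](C)O[CH:4]=[O:8]`, the list of bonds that change, the level and the medium; it saw no number of the calculation. The drawing itself says a good deal. In the reactant `[H]/N=[C:7](/C)[O:8][CH:4]1O[CH:1]1C` an epoxide ring holds C1 and C4, and C4 carries O8, which in turn is bonded to the imine carbon C7. In the product `[H]/N=[C:7](/C)[CH:1](C)O[CH:4]=[O:8]` the epoxide ring is gone. C1-C7 forms, C4-C1 breaks and C7-O8 breaks. C4-O8 rises to a double bond. The four atoms C1, C4, O8 and C7 make up the ring of reacting atoms at the saddle point.

What did the forecaster make of this? The forecaster pictured a shift of C1 toward C7 with O8 as the leaving group. It reasoned that the opening of the small ring and the new carbonyl group would push the reaction toward the product. Against this, the forecaster argued that a four-membered transition state should be costly, since two single bonds break while only one forms. The forecaster concluded that the barrier would be high, though eased somewhat by the ring opening and by the ring oxygen. The forecaster judged bond breaking and bond making to be roughly in balance, so it expected a central transition state. C4-C1 was expected to be stretched clearly beyond a normal bond but not gone. C1-C7 was expected to be long still, since the forecaster thought that the new carbon-carbon bond would come after the loosening of the old one.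

What has to be known to test the geometry? The distances of the three forming and breaking bonds. The calculation gives 2.37 Å for C1-C7 and 1.66 Å for C4-C1 and 2.13 Å for C7-O8 at the transition state. A distance alone does not tell what share of a bond remains, and that calls for a second measure: by bond order is meant the Wiberg bond order in the IAO basis, by charge the IAO charge, at B3LYP-D3(BJ)/def2-SVP on the data set's geometries. At the saddle point the calculation finds a bond order of 0.19 for C1-C7 at the transition state, a bond order of 0.60 for C4-C1 and a bond order of 0.20 for C7-O8. The fourth bond of the ring shows a bond order of 1.31 for C4-O8. How far has each bond changed? On the two that break: C7-O8 has made 82% of its change in bond order, and C4-C1 has made 38% of its change in bond order. On the one that forms: C1-C7 has made 19% of its change in bond order. Across the three, on average the three forming and breaking bonds stand at 46% of their change in bond order. Bond breaking runs further ahead of bond making than the forecaster's guess of a rough balance suggested.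

Where does the charge sit in this ring? The calculation puts -0.59 e on O8 and 0.37 e on C7. The two former epoxide carbons carry 0.34 e on C4 and -0.01 e on C1.

Before any energy is quoted, a sceptic asks by which convention it is counted and whose number it is. For what comes next, the level is B3LYP-D3/TZVP in the gas phase and the energies are given in electronic energy, unless something else is named; a barrier is counted from the reactant as the data set optimised it on its own. The saddle point and the energies, at B3LYP-D3/TZVP, come from the RGD1 data set, which assigned the saddle point to this reaction with a trained classifier and reports no path followed from it at a DFT level; ours, on the data set's geometries, are the bond orders and charges, at B3LYP-D3(BJ)/def2-SVP. How high is the climb? The calculation gives a barrier in electronic energy at B3LYP-D3/TZVP in the gas phase (above the reactant as the data set optimised it on its own) that comes to 71.3 kcal/mol. What separates the two sides? The calculation gives a reaction energy in electronic energy at B3LYP-D3/TZVP in the gas phase (between the molecules of the two sides, each as the data set optimised it on its own) that comes to -26.9 kcal/mol. For the way back it gives a reverse barrier of 98.2 kcal/mol in electronic energy at B3LYP-D3/TZVP in the gas phase (above the product as the data set optimised it on its own).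

Now the verdicts, item by item. On the position of the saddle point: the blind forecast that the transition state would be central holds: the saddle point is central. On the forming bond: the blind forecast of 2.20 Å for C1-C7 at the transition state was 0.17 Å too short. On the breaking epoxide bond: the forecast of 1.95 Å for C4-C1 was 0.29 Å too long. On the barrier: the blind forecast of 42.0 kcal/mol for the barrier in electronic energy at B3LYP-D3/TZVP in the gas phase (above the reactant as the data set optimised it on its own) was 29.3 kcal/mol too low.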